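Notes to self on this one. Start at the reactant end: two partners, drawn as separate molecules. The whole step as drawn: `CC(=O)[N-:8]/[N+:4](C)=[N:5]/C.CC(=O)O[CH:7]=[CH2:9]>>CC(=O)O[C@H:7]1[N:5](C)[N:4](C)[N:8](C(C)=O)[CH2:9]1`.

Left partner first, a chain of three nitrogens. N8 carries an acetyl group and a formal negative charge, N4 carries a methyl group and a formal positive charge, and N5 carries a methyl group and is double-bonded to N4. In the other partner, C7 carries the acetoxy group and is double-bonded to C9, a methylene end.

As drawn, from left to right, this step is a 1,3-dipolar cycloaddition of an azimine to an alkene.

Reading across to the right-hand side, the drawn product is a five-membered ring of three nitrogens and two carbons, with the acetoxy group on a ring carbon. Two bonds form: N5-C7 and N8-C9. So N5 ends up on the carbon with the acetoxy group, and N8 on the methylene carbon. The two end atoms of the nitrogen chain get the new partners, and N4 gets none. N5-N4 drops to a single bond, and C7-C9 drops to a single bond. Open for now: where the transition state lies on the path, how high it stands, and how the two new bonds are timed against each other.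

Conventions for reading the path: the bond orders are of Wiberg's kind, in the IAO basis and the charges are IAO charges. Also, energies are given in electronic energy at B3LYP-D3(BJ)/def2-SVP in the gas phase, unless something else is named, and a barrier is counted from the complex of the two partners. The calculation follows the exo path, with the acetoxy group as the reference group.

Keep an eye on two pairs of atoms, N5 with C7 and N8 with C9. At 24% of the stretch of the path in which the bonds change the electronic energy at B3LYP-D3(BJ)/def2-SVP in the gas phase is 11.4 kcal/mol above the complex of the two partners, with N5-C7 at 2.35 Å (bond order 0.14), N8-C9 at 2.46 Å (0.12).

Where does the transition state lie? The transition state lies at 52% of the stretch of the path in which the bonds change. Judged by how far the bond changes have come, the transition state is central.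

How high does the climb reach there? The climb comes out as a 17.5 kcal/mol barrier in electronic energy above the complex of the two partners at B3LYP-D3(BJ)/def2-SVP in the gas phase. Beside it stands a 20.5 kcal/mol barrier in electronic energy above the complex of the two partners at ωB97M-V/def2-TZVP//B3LYP-D3(BJ)/def2-SVP in the gas phase.

And do the two new bonds change together, or one after the other? Along the path N5-C7 and N8-C9 change together. At the transition state, N5-C7 and N8-C9 are about equally far along. Bond by bond, N5-C7 is half changed at 58% of the stretch of the path in which the bonds change, and N8-C9 is half changed at 58% of that stretch. The path has a single stage.

Now the same four atoms again, N5, C7, N8 and C9. At 99% of the stretch of the path in which the bonds change the electronic energy at B3LYP-D3(BJ)/def2-SVP in the gas phase is 17.2 kcal/mol below the complex of the two partners, with N5-C7 at 1.50 Å (bond order 0.99), N8-C9 at 1.55 Å (0.93). The point at 99% of that stretch is not the path's end: its energy stands 8.7 kcal/mol above the minimum at the product end of the path. The step comes out with a -25.9 kcal/mol reaction energy in electronic energy between the minima at the two ends of the path at B3LYP-D3(BJ)/def2-SVP in the gas phase.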